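You asked what happens on this cobalt, and the groups next to the metal are the place to begin: `[CoH:1]<-1(<-[CH:2](=[CH2:6]1)CSc1nc2nc(cc(NN)n2n1)C)(<-[P:3](c1ccccc1)(c1ccccc1)c1ccccc1)(<-[C-]#[O+])<-[C-:5]#[O+]>>[Co:1](<-[P:3](c1ccccc1)(c1ccccc1)c1ccccc1)(<-[C-]#[O+])([C@@H:2](CSc1nc2nc(cc(NN)n2n1)C)[CH3:6])<-[C-:5]#[O+]`. At the start Co1 carries triphenylphosphine and two carbon monoxide ligands. Two further partners share Co1: the hydrogen H1 and the alkene C2-C6. Carbon C2 carries the side arm of the molecule, a thioether ending in a fused triazolopyrimidine with methyl and hydrazinyl groups, and that arm stays unchanged through the step. Before going on, settle the notation of the drawing. Arrows mark atoms through which ligands lend electrons to the metal, and arrows from neighbouring carbons stand for one side-on hold. Now compare its two halves. In the end structure C2 is bonded to Co1 by an ordinary bond, and C6 with H1 makes a methyl group on C2. The step is a hydride shift from cobalt to the end carbon of a bound alkene. C6-H1 forms while Co1-H1 and Co1-C6 turn into an agostic contact. A neural network potential named OrbMol v2 produced both geometries and energies; OrbMol v2 aims to copy ωB97M-V/def2-TZVPD, and a small network taught at that level on like steps corrected geometries and energies alike.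

What does the drawing leave open? Start with the electrons: which spin state does the complex carry? The complex was computed as a singlet at all three points. Did the ligands get a chance to swap places on the metal? Forms with the ligands rearranged were not computed. And what about the hydrazinyl group or the ring nitrogens? No other reactive group of the molecule was tried. Does the step include how the complex arises? This is one step of the cycle, from a complex treated as already formed. Where does the phosphine stand while the hydrogen travels? At the start P3 stands beside H1 on Co1, and at the end it still stands beside H1. How does the alkene lie on the metal? At the start the alkene lies across the line from Co1 to H1, and at the transition state it is still partly turned. What does the end structure keep out of sight? At the end H1 and C6 are held by Co1 in an agostic contact, which the drawing omits.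

Now read the three points as snapshots of one motion, and begin with the atoms that take part. Co1-H1 comes to 1.49 Å at the top of the barrier, against 1.47 Å in the starting form and 1.76 Å in the final form. Co1-C6 measures 2.09 Å at the top of the barrier, against 2.05 Å in the starting form and 2.21 Å in the final form. At the top of the barrier C6-H1 is 1.65 Å, in the final form 1.16 Å. Next comes the carbon framework of the former alkene. In the starting form C2-C6 is 1.40 Å, at the top of the barrier 1.41 Å, in the final form 1.50 Å. Co1-C2 is 2.05 Å at the top of the barrier and 1.96 Å in the final form, and the angle C2-Co1-H1 measures 87° at the top of the barrier. The spectators finish the picture. In the starting form Co1-P3 is 2.18 Å, at the top of the barrier 2.22 Å, in the final form 2.22 Å. Co1-C5 moves from 1.81 Å in the starting form to 1.77 Å at the top of the barrier and to 1.75 Å in the final form.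

That leaves the energies. Barriers count from the first minimum, in gas-phase electronic energy. The step takes a climb of 8.7 kcal/mol to the saddle point. The path was traced from one starting conformer. Counted from the start, the final form is 1.6 kcal/mol lower. Keep one last point beside these two values. Zero-point energy is missing from the electronic energies, and a hydrogen moves in this step.

Which carbon ends on cobalt was set by the drawing and not found by the calculation.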